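At the reactant end of the path the two partners stand as drawn, the amine borane `[BH3-:8][NH3+:5]` and the carbonyl compound `FC(F)(F)[C:4](C1CC1)=[O:2]`. The step as a whole is drawn as `[BH3-:8][NH3+:5].FC(F)(F)[C:4](C1CC1)=[O:2]>>[BH2:8][NH2:5].FC(F)(F)[C@H:4](C1CC1)[OH:2]`. The step drawn here, read from left to right, is a transfer of two hydrogens from an amine borane to a carbonyl group.

In the amine borane, B8 is bonded to N5, and each of these two atoms carries three hydrogens. Of those on B8, the one that moves is called H8; of those on N5, the one that moves is called H5. In the carbonyl compound, C4 is doubly bonded to O2 and bears a trifluoromethyl group and a three-membered carbon ring. Two bonds must break and two must form. H5-N5 breaks and H5-O2 forms, and H5 moves from N5 to O2. B8-H8 breaks and H8-C4 forms, and H8 moves from B8 to C4. C4-O2 drops to a single bond. The alcohol drawn on the right has four different groups on C4.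

The drawing names the atoms and leaves the energies open. What follows is electronic energy at B3LYP-D3(BJ)/def2-SVP in the gas phase wherever nothing else is named, with each barrier counted from the complex of the two partners. Bond orders are Wiberg bond orders in the IAO basis.

The four bonds to watch are H5-O2, H8-C4, H5-N5 and B8-H8. At 2% of the stretch of the path in which the bonds change the electronic energy at B3LYP-D3(BJ)/def2-SVP in the gas phase is 3.8 kcal/mol above the complex of the two partners, with H5-O2 at 1.75 Å (bond order 0.08), H8-C4 at 2.05 Å (0.06), H5-N5 at 1.04 Å (0.82), B8-H8 at 1.23 Å (0.89). The path has a single stage.

Where does the transition state lie? The transition state comes at 44% of the stretch of the path in which the bonds change. How far have the bond changes come there? Judged by how far the bond changes have come at the transition state, 35% on average (under 40% early, over 60% late), the transition state is early; the per cent of the stretch says where it lies on the way, which is another measure. How high is the climb to it? The calculation gives a barrier in electronic energy above the complex of the two partners at B3LYP-D3(BJ)/def2-SVP in the gas phase that comes to 8.0 kcal/mol. Beside it stands a barrier in electronic energy above the complex of the two partners at ωB97M-V/def2-TZVP//B3LYP-D3(BJ)/def2-SVP in the gas phase that comes to 11.4 kcal/mol.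

Do the two bonds at H5, H5-N5 and H5-O2, change together or one after the other? Along the path H5-O2 and H5-N5 change together. How do these two stand against each other at the saddle point? At the transition state, H5-O2 and H5-N5 are about equally far along. And how do B8-H8 and H5-N5 compare there? B8-H8 is further along than H5-N5 at the transition state. Where along the stretch do the two bonds at H8 reach the midpoint of their change? B8-H8 is half changed at 45% of the stretch of the path in which the bonds change, and H8-C4 is half changed at 47% of that stretch.

On the product side of the saddle point, H5-O2, H8-C4, H5-N5 and B8-H8 are again the bonds to inspect. At 96% of the stretch of the path in which the bonds change the electronic energy at B3LYP-D3(BJ)/def2-SVP in the gas phase is 12.0 kcal/mol below the complex of the two partners, with H5-O2 at 0.98 Å (bond order 0.78), H8-C4 at 1.11 Å (0.84), H5-N5 at 1.89 Å (0.08), B8-H8 at 1.83 Å (0.08). The point at 96% of that stretch is not the path's end: its energy stands 7.3 kcal/mol above the minimum at the product end of the path. The calculation arrives at a reaction energy of -19.3 kcal/mol in electronic energy between the minima at the two ends of the path at B3LYP-D3(BJ)/def2-SVP in the gas phase.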